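Let us begin with what the forecaster could see: the structures, the bonds that change, the level and the medium. It saw no number of the calculation. On the board we have `C1C(C[N:4](CCC[CH2:2][Br:8])[C@@H](c2cccc3c2cccc3)c2c3ccc(cc3[nH]c2)Cl)C1>>c1cccc2c1c(ccc2)[C@H]([N+:4]1(CCC[CH2:2]1)CC1CC1)c1c[nH]c2c1ccc(c2)Cl.[Br-:8]`. The drawing shows a displacement of bromide by an amine of the same chain, which closes a ring. In the reactant, N4 carries three groups: the cyclopropylmethyl group, the four-carbon chain with Br8 on its terminal carbon C2, and the carbon that bears the indole and naphthalene rings. The product holds a five-membered ring with a positively charged nitrogen, and beside it stands a bromide ion. Reading the two sides, N4-C2 forms and C2-Br8 breaks.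

The forecaster reasoned that charges would separate in the gas phase with nothing there to stabilise them. It expected the barrier to reflect mainly that cost. The forecaster also expected a small penalty from an imperfect line of nitrogen, carbon and bromine in the closing ring. The forecaster thought the large groups on nitrogen should raise the barrier somewhat as that atom becomes four-coordinate. It reasoned that donation from the alkyl groups and support from the polarisable rings would offset part of this. The primary carbon and the bromide leaving group should make the displacement easier. The forecaster concluded that the forming bond would repay the charge separation only with bromide well away from C2. It pictured a fairly short N4-C2 and a strongly stretched C2-Br8 at the transition state.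

Now we turn to the calculation. Both geometries and energies stem from a neural network potential named OrbMol v2. Throughout, the scale is gas-phase electronic energy, from the path's first minimum. How high is the saddle point? For this closure the calculation gives a 26.4 kcal/mol barrier. The blind guess of 25.0 kcal/mol for the barrier ended up 1.4 kcal/mol too low. Beside the barrier we write a reaction energy that comes to 4.3 kcal/mol from the first minimum to the last, with the products together as an ion pair. The path was traced from one starting conformer.

Next we look at the bonds themselves. GFN2-xTB supplied the Wiberg bond orders. The saddle point has a bond order of 0.32 for N4-C2 in the transition state, beside a bond order of 0.55 for C2-Br8. We take the new bond now. The product has an N4-C2 length of 1.53 Å at the path's product end, and the saddle point has N4-C2 at 2.06 Å at the transition state. The guess of 2.08 Å for N4-C2 turned out 0.02 Å too long. The bond to bromine remains on the board. The reactant has a C2-Br8 separation of 1.96 Å at the path's start, and the saddle point has C2-Br8 of length 2.50 Å in the transition structure. The guess of 2.58 Å for C2-Br8 ended up 0.08 Å too long. The potential imitates ωB97M-V with def2-TZVPD. The uphill reaction energy belongs to the gas phase. A polar solvent stabilises the ammonium and bromide ions, and there such a ring closure runs downhill.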